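`C[C:4](C)=[C:9](N)O[C:8](N)=[O:5]`

The bonds to read off are C8-C9, C4-O5, C9-C4 and C8-O5, all labelled in `C[C:4](C)=[C:9](N)O[C:8](N)=[O:5]>>C[C:4]1(C)[O:5][C@:8]2(N)O[C@@:9]21N`. In this step a carbon-carbon bond forms, a carbon-oxygen bond forms, a carbon-carbon double bond becomes a single bond and a carbon-oxygen double bond becomes a single bond; the steps of its class, steps that start from one molecule, taken from a public data set and computed anew, all share this pattern of bonds between the same elements. Of a structure only the changing bonds, and which of them have an atom in common, decide on membership; 9 non-hydrogen atoms is the largest member's size. The starting material is one open-chain molecule, with an unlabelled chain oxygen tying its two halves together. On one side of that oxygen stands an alkene: C4 carries two methyl groups and is double-bonded to C9, and C9 carries an amino group and the chain oxygen. On the other side stands a carbamate group: C8 carries an amino group, the chain oxygen and a double bond to O5. No partner comes in, and the whole change happens inside this one molecule. Two bonds form: C8-C9 joins the carbamate carbon to the alkene carbon on the chain oxygen, and C4-O5 joins the carbonyl oxygen to the alkene carbon with the two methyl groups. C9-C4 drops to a single bond, and C8-O5 drops to a single bond. The product is a bicycle: a four-membered ring of C4, O5, C8 and C9 and a three-membered ring of C8, C9 and the chain oxygen, sharing the new C8-C9 bond. C8 and C9 are now drawn as stereocentres, each bearing its amino group. Counted from the minimum at the reactant end of the path: electronic energies, gas phase, geometries from B3LYP-D3(BJ)/def2-SVP throughout. 78.8 kcal/mol at B3LYP/def2-SVP, 78.0 kcal/mol at B3LYP-D3(BJ)/def2-SVP: this step's barrier moves by -0.8 kcal/mol between the two. Eight of ten of the 118 steps of its class computed alike show a move between -0.9 kcal/mol and +0.4 kcal/mol, with a median of -0.4 kcal/mol: this step lies inside that span. In the median the class hardly moves, by -0.4 kcal/mol: what matters is the allowance; for a next step computed alike expect the barrier at B3LYP-D3(BJ)/def2-SVP within 0.8 kcal/mol of its barrier at B3LYP/def2-SVP plus the class's median: the sum lay that near in eight of ten or more of the steps counted. With nothing added this step's barriers at B3LYP/def2-SVP and at B3LYP-D3(BJ)/def2-SVP lie 0.8 kcal/mol apart; once the median is added the distance is 0.4 kcal/mol (the sum: 78.4 kcal/mol): within the allowance. This step is itself among the 118 steps counted.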